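A: The bonds that change stand in `CC[C@H:5]1[C:9](=O)[CH:2]=[C:7]1Cl>>CC/[CH:5]=[C:7](\Cl)[CH:2]=[C:9]=O`. C9-C5 breaks. C9-C2 rises to a double bond, C7-C5 rises to a double bond, and C2-C7 drops to a single bond.

B: What does that do to the skeleton?

A: The reactant `CC[C@H:5]1[C:9](=O)[CH:2]=[C:7]1Cl` is a four-membered ring of C5, C9, C2 and C7. The ethyl group stands on C5, the chlorine on C7 and the carbonyl oxygen on C9. C9-C5 is lost, and the ring is open. The product `CC/[CH:5]=[C:7](\Cl)[CH:2]=[C:9]=O` is a chain that ends in C9 and its oxygen, and the chlorine still stands on C7.

B: As drawn, from left to right, this step is an electrocyclic ring opening of a cyclobutenone to a vinylketene.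

A: The saddle point and the minima on both sides were optimised at B3LYP-D3(BJ)/def2-SVP, in gas phase. The other levels here are single points on those geometries.

B: Then I have three questions. How high is the barrier at the geometry's own level? What do M06-2X/6-311+G(d,p) and ωB97X-D/def2-TZVP give for that saddle point? And how far does each of them stand from the first number?

A: We need the convention before any energy. Barriers are counted from the reactant at its lowest located minimum; unless something else is named they are given in electronic energy, in the gas phase, at B3LYP-D3(BJ)/def2-SVP. The ring opening carries a barrier in electronic energy above the reactant at its lowest located minimum at B3LYP-D3(BJ)/def2-SVP in the gas phase that comes to 23.1 kcal/mol. Next comes a barrier in electronic energy above the reactant at its lowest located minimum at M06-2X/6-311+G(d,p)//B3LYP-D3(BJ)/def2-SVP in the gas phase that comes to 25.8 kcal/mol. The remaining single point brings a barrier in electronic energy above the reactant at its lowest located minimum at ωB97X-D/def2-TZVP//B3LYP-D3(BJ)/def2-SVP in the gas phase that comes to 27.0 kcal/mol.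

B: And the two ends of the step, the open chain set against the ring?

A: The step has a reaction energy of -3.5 kcal/mol in electronic energy between the separate, relaxed molecules of the two sides at B3LYP-D3(BJ)/def2-SVP in the gas phase. Next comes a reaction energy of -2.2 kcal/mol in electronic energy between the separate, relaxed molecules of the two sides at M06-2X/6-311+G(d,p)//B3LYP-D3(BJ)/def2-SVP in the gas phase. The remaining single point brings a reaction energy of -0.2 kcal/mol in electronic energy between the separate, relaxed molecules of the two sides at ωB97X-D/def2-TZVP//B3LYP-D3(BJ)/def2-SVP in the gas phase.

B: Back to the saddle point, then. How far does each single point stand from the geometry's own level?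

A: In the order already used, set against B3LYP-D3(BJ)/def2-SVP, M06-2X/6-311+G(d,p)//B3LYP-D3(BJ)/def2-SVP raises the barrier, counted from the reactant at its lowest located minimum, by 2.7 kcal/mol, both in electronic energy in the gas phase. And for the remaining single point, set against B3LYP-D3(BJ)/def2-SVP, ωB97X-D/def2-TZVP//B3LYP-D3(BJ)/def2-SVP raises the barrier, counted from the reactant at its lowest located minimum, by 3.9 kcal/mol, both in electronic energy in the gas phase.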